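Look at `C[C:2](C)=[CH:7]N.N=[C:3]=[O:1]>>[H]/N=[C:3]1/[O:1][C:2](C)(C)[C@H:7]1N`: the bonds to make are C7-C3 and C2-O1, while C2-C7 and C3-O1 each drop to a single bond. A carbon-carbon bond forms, a carbon-oxygen bond forms, a carbon-carbon double bond becomes a single bond and a carbon-oxygen double bond becomes a single bond: this pattern the step shares with the other members of its class, steps that start from two molecules, all from a public data set, all recomputed alike. For the class it counts which bonds change and which of them share an atom, nothing else in the molecules; no member has more than 10 non-hydrogen atoms. What are the two molecules, then? One is `C[C:2](C)=[CH:7]N`, a four-carbon alkene with an amino group on one end of its double bond. C2 carries two methyl groups and no hydrogen, and C7 carries the amino group and one hydrogen. The other is `N=[C:3]=[O:1]`, isocyanic acid: O1 is double-bonded to C3, and C3 is double-bonded to a nitrogen that bears one hydrogen. Which end goes with which? You pair the alkene carbon that has the amino group with the carbon of isocyanic acid, and the alkene carbon that has the two methyl groups with its oxygen. At the saddle point the reacting atoms form a ring of four atoms. And what is new in the product, `[H]/N=[C:3]1/[O:1][C:2](C)(C)[C@H:7]1N`? It has a four-membered ring of one oxygen and three carbons, an oxetane. O1 now links C2 and C3. C2 bears O1, C7 and its two methyl groups. C7 bears C2, C3, the amino group and its hydrogen, and C3 bears O1, C7 and, outside the ring, an imine nitrogen with its hydrogen.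

Barriers from the separated molecules, in electronic energy, in the gas phase, on geometries optimised at B3LYP-D3(BJ)/def2-SVP. The barrier of this step: 50.9 kcal/mol at B3LYP/def2-SVP; 45.2 kcal/mol at B3LYP-D3(BJ)/def2-SVP; the move, -5.7 kcal/mol. The class's own record, 193 steps computed alike: a median move of -5.7 kcal/mol, eight of ten from -7.1 kcal/mol to -4.8 kcal/mol: this step lies inside that span. For a next step computed alike expect the barrier at B3LYP-D3(BJ)/def2-SVP within 1.4 kcal/mol of its barrier at B3LYP/def2-SVP plus the class's median: of the steps counted, eight of ten or more bear that out. If nothing is added, this step's barrier at B3LYP/def2-SVP is 5.7 kcal/mol off the one at B3LYP-D3(BJ)/def2-SVP; adding the median gives 45.2 kcal/mol and leaves 0.0 kcal/mol: within the allowance. This step belongs to the 193 steps counted.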